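In `Br[C:7]#[N+:5][O-:8].COC(=O)[C:2](C(F)(F)F)=[O:1]>>COC(=O)[C@:2]1(C(F)(F)F)[O:8][N:5]=[C:7](Br)[O:1]1`, a bromine atom sits on C7, and C7 is bonded to N5, which carries O8. On the other partner, C2 bears a trifluoromethyl group and a methyl ester group beside its double bond to O1. In the product the bromine is still on C7, and both groups are still on C2.

The step drawn here, read from left to right, is a 1,3-dipolar cycloaddition of a nitrile oxide to a carbonyl group.

Which bonds must change? Two bonds form, C7-O1 and O8-C2, and they close a five-membered ring of C2, O8, N5, C7 and O1 in the product. O1-C2 drops to a single bond, and N5-C7 drops from a triple to a double bond.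

Where was the saddle point found? The saddle point and the minima on both sides were optimised at B3LYP-D3(BJ)/def2-SVP. At that saddle point the reacting atoms form a ring of five atoms, and the shape is s-cis: the non-reacting carbonyl group on C2 has its oxygen on the same side of its bond to C2 as the double bond O1-C2. The levels B3LYP/6-31G(d) and B3LYP-D3(BJ)/6-31G(d) are single points on those geometries.

Two questions are open. What does each of these two levels do to the barrier? And how high is the barrier at each level?

The level is B3LYP-D3(BJ)/def2-SVP in the gas phase and the energies are given in electronic energy, unless something else is named; a barrier is counted from the separated molecules. The shifts come first, one level at a time. Set against B3LYP-D3(BJ)/def2-SVP, B3LYP/6-31G(d)//B3LYP-D3(BJ)/def2-SVP raises the barrier, counted from the separated molecules, by 4.0 kcal/mol, both in electronic energy in the gas phase. The next level has the same basis set and the functional of the geometry's own level. Set against B3LYP-D3(BJ)/def2-SVP, B3LYP-D3(BJ)/6-31G(d)//B3LYP-D3(BJ)/def2-SVP lowers the barrier, counted from the separated molecules, by 2.0 kcal/mol, both in electronic energy in the gas phase.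

Now the barriers, in the same order. The level of the geometry has a barrier in electronic energy above the separated molecules at B3LYP-D3(BJ)/def2-SVP in the gas phase that comes to 2.5 kcal/mol. Next stands a barrier in electronic energy above the separated molecules at B3LYP/6-31G(d)//B3LYP-D3(BJ)/def2-SVP in the gas phase that comes to 6.5 kcal/mol. The remaining level has two numbers: a barrier in electronic energy above the separated molecules at B3LYP-D3(BJ)/6-31G(d)//B3LYP-D3(BJ)/def2-SVP in the gas phase that comes to 0.5 kcal/mol, and a barrier in electronic energy above the complex of the two partners at B3LYP-D3(BJ)/6-31G(d)//B3LYP-D3(BJ)/def2-SVP in the gas phase that comes to 9.2 kcal/mol. The depth of the complex is no sharp number here: in a double-zeta basis close partners borrow each other's basis functions, and that lowers both the complex and the transition state by a few kcal/mol against the separated molecules.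

What reaction energy goes with each level? The level of the geometry has a reaction energy of -38.6 kcal/mol in electronic energy between the separate, relaxed molecules of the two sides at B3LYP-D3(BJ)/def2-SVP in the gas phase. Next stands a reaction energy of -38.1 kcal/mol in electronic energy between the separate, relaxed molecules of the two sides at B3LYP/6-31G(d)//B3LYP-D3(BJ)/def2-SVP in the gas phase. The remaining level has a reaction energy of -43.6 kcal/mol in electronic energy between the separate, relaxed molecules of the two sides at B3LYP-D3(BJ)/6-31G(d)//B3LYP-D3(BJ)/def2-SVP in the gas phase.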